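On the left of `N[C@H:9]([NH:6]O)[CH2:2][OH:1]>>N[C@@H:9]([OH:1])[CH2:2][NH:6]O`, C9 bears an amino group and the nitrogen N6, and right next to it C2 is a methylene carbon bearing the hydroxyl oxygen O1. Sorted by what happens to the bonds, this step stands with steps that start from one molecule, from two public data sets, recomputed at one level, in which likewise a carbon-nitrogen bond forms, a carbon-oxygen bond forms, a carbon-nitrogen bond breaks and a carbon-oxygen bond breaks. The sorting looks at the changing bonds and at which of them share an atom, at nothing beyond in the molecule; the members hold up to 9 non-hydrogen atoms. The reactant is a neutral open chain of two carbons, with C2 and C9 as direct neighbours. C9 holds two nitrogens, one hydrogen and C2, and as drawn it is a stereocentre. N6 carries one hydrogen and a hydroxyl group of its own, the nitrogen of a hydroxylamine unit, while the other nitrogen on C9 is a primary amine. O1 is the oxygen of a primary alcohol and carries one hydrogen, and C2 carries two hydrogens. Two bonds break: C2-O1 is lost and C9-N6 is lost. Two bonds form: C2-N6 is a new bond and C9-O1 is a new bond. All four changes belong to the same step. At the saddle point the reacting atoms C2, O1, C9 and N6 form a ring of four atoms. The product is an isomer of the reactant: C9 now bears the hydroxyl group of O1 beside its amino group, and C2 now bears N6 as its only nitrogen. B3LYP-D3(BJ)/def2-SVP for energies, geometries and harmonic frequencies alike, an ideal gas at 298.15 K and 1 atm; in this class one molecule passes through the saddle point, and barriers count from the minimum at the reactant end of the path. Three terms lead from the electronic barrier to the free energy of activation: zero-point energy, thermal enthalpy, and minus the temperature times the entropy, each as a change. -4.4 kcal/mol: that is the correction of this step, whose barrier is 83.8 kcal/mol in electronic energy and 79.4 kcal/mol in free energy. A lone molecule gives up neither its translation nor much of its rotation on the way up, so the entropy term stays small: -0.8 kcal/mol. Among 104 steps of this class the correction runs from -5.5 kcal/mol to -2.4 kcal/mol in four cases of five, with -4.1 kcal/mol as its median; the step told here lies inside that range. For a further step of the class: its electronic barrier less 4.1 kcal/mol, margin 1.7 kcal/mol: enough in at least four of five counted steps. 83.8 kcal/mol less 4.1 kcal/mol leaves 79.7 kcal/mol; computed: 79.4 kcal/mol; the gap, 0.3 kcal/mol, lies inside the margin.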